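`C[C:9](=O)[N@H+:6]([O-:5])[CH2:2]C`

Which bonds change in this step of a single molecule, and how high is its barrier? As drawn, the reacting nitrogen N6 carries an acetyl group through C9, an ethyl group through its methylene carbon C2, one hydrogen and the oxygen O5: `C[C:9](=O)[N@H+:6]([O-:5])[CH2:2]C>>C[C:9](=O)[NH:6][O:5][CH2:2]C`. In this step a carbon-oxygen bond forms and a carbon-nitrogen bond breaks; the steps of its class, steps that start from one molecule, taken from a public data set and computed anew, all share this pattern of bonds between the same elements. Membership goes by the changing bonds and by which of them share an atom, not by what else the molecule bears; the largest member has 10 non-hydrogen atoms. The reactant `C[CH2:2][N@@H+:6]([O-:5])[C:9](C)=O` is a neutral molecule with separated formal charges. N6 has four bonded neighbours and is drawn with a positive charge, while O5 is bonded to N6 alone and is drawn with a negative charge. C2 bears two hydrogens and a methyl group beside its bond to N6. C9 bears a doubly bonded oxygen and a methyl group beside its bond to N6. O5 and C2 are both direct neighbours of N6, so the two atoms that become bonded stand one atom apart in the reactant. C2-O5 forms and C2-N6 breaks in the same step. The product is `C[CH2:2][O:5][NH:6][C:9](C)=O`. Its new feature is an ethyl group on O5, which now links C2 and N6. N6 now has three bonded neighbours, and neither N6 nor O5 carries a formal charge. Measured from the minimum at the reactant end of the path, the two barriers share one level, B3LYP-D3(BJ)/def2-SVP in the gas phase, which also gave geometries and harmonic frequencies; in this class one molecule passes through the saddle point. Zero-point energy is what a molecule's vibrations keep at absolute zero; a barrier takes in its change from starting point to saddle point. This step's barrier is 51.9 kcal/mol in electronic energy and 49.8 kcal/mol with zero-point energy: a correction of -2.1 kcal/mol. Over 137 counted steps of the class: a median correction of -2.1 kcal/mol, -2.7 kcal/mol to -0.9 kcal/mol for four in five; this step's correction lies inside that range. With 2.1 kcal/mol taken off, the electronic barrier met the barrier with zero-point energy within 1.2 kcal/mol in at least four of five counted steps; the same serves for a further step of the class. Here: 51.9 kcal/mol less 2.1 kcal/mol leaves 49.8 kcal/mol, against 49.8 kcal/mol computed: 0.0 kcal/mol apart, inside the margin.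

How often such an estimate holds was counted on some computed cases of the class; for further cases it may hold less often.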